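`COc1ccc(-[n:6]2[n:4][cH:9][n:7][n:5]2)cc1`

Notes on the aryl tetrazole step, starting from the drawing. The ring is a tetrazole of five atoms. N6 carries the para-methoxyphenyl group, C9 carries a hydrogen, and N4, N5 and N7 carry no substituent. N5 sits beside N6, N7 sits beside C9, and N5 and N7 are bonded to each other. N4 lies between N6 and C9.

The step as drawn: `COc1ccc(-[n:6]2[n:4][cH:9][n:7][n:5]2)cc1>>COc1ccc([N-:6][N+:4]#[CH:9])cc1.[N:7]#[N:5]`.

As drawn, from left to right, this step is a loss of dinitrogen from a 2-substituted tetrazole to a nitrile imine.

C9-N7 and N6-N5 break. N7 and N5 leave as dinitrogen, and C9, N4 and N6 stay with the aryl group.

The forecaster reasoned that giving up the stabilized ring and stretching two bonds at once would make this step demanding. It reasoned that forming the strong triple bond would keep the cost from being prohibitive. The forecaster expected N6-N5 to change before C9-N7 because nitrogen-nitrogen single bonds should be weaker than carbon-nitrogen bonds. It reasoned that N6 could carry developing negative charge into the aryl ring. It argued that C9 would bond to dinitrogen first in the reverse direction and that C9-N7 would hold on longest. The forecaster reasoned that the transition state would be central because the triple bond would be only partly formed there. The forecaster concluded that the path would run in one stage through a single transition state.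

Now the path itself: what follows is electronic energy at B3LYP-D3(BJ)/def2-SVP in the gas phase, with each barrier counted from the minimum at the reactant end of the path, wherever nothing else is named. By bond order is meant the Wiberg bond order in the IAO basis, by charge the IAO charge.

Watch N6-N5 and C9-N7 here: at 24% of the stretch of the path in which the bonds change, the electronic energy at B3LYP-D3(BJ)/def2-SVP in the gas phase is 26.8 kcal/mol above the minimum at the reactant end of the path, with C9-N7 at 1.38 Å (bond order 1.20), N6-N5 at 1.83 Å (0.72).

Do the two ring bonds go one after the other? The blind forecast that N6-N5 would change before C9-N7 along the path holds: along the path N6-N5 changes before C9-N7. N6-N5 is half changed at 30% of the stretch of the path in which the bonds change, and C9-N7 is half changed at 61% of that stretch.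

On the shape of the path, the blind forecast that the path would run in one stage does not hold: the path runs in two stages through a single transition state, with no minimum between them.

Where does the transition state lie? 66% of the stretch of the path in which the bonds change lies before the transition state. The blind forecast that the transition state would be central does not hold: the two breaking bonds have made 70% of their change in bond order at the transition state, on average: by that measure (under 40% early, over 60% late) it is late; where it lies on the way, in per cent of the stretch, is another measure.

How high is the barrier? The calculation gives a 49.2 kcal/mol barrier in electronic energy above the minimum at the reactant end of the path at ωB97M-V/def2-TZVP//B3LYP-D3(BJ)/def2-SVP in the gas phase. For the path itself the figure is a 41.2 kcal/mol barrier in electronic energy above the minimum at the reactant end of the path at B3LYP-D3(BJ)/def2-SVP in the gas phase. The blind forecast of 40.0 kcal/mol for the barrier in electronic energy above the minimum at the reactant end of the path at B3LYP-D3(BJ)/def2-SVP in the gas phase came out 1.2 kcal/mol too low, which counts as a hit.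

Now C9-N7 and N6-N5 once more: at 97% of the stretch of the path in which the bonds change, the electronic energy at B3LYP-D3(BJ)/def2-SVP in the gas phase is 28.7 kcal/mol above the minimum at the reactant end of the path, with C9-N7 at 2.38 Å (bond order 0.09), N6-N5 at 2.48 Å (0.07). The path goes on beyond the point at 97% of that stretch: the energy there is still 8.9 kcal/mol above the minimum at the product end of the path. The step has a reaction energy of 19.8 kcal/mol in electronic energy between the minima at the two ends of the path at B3LYP-D3(BJ)/def2-SVP in the gas phase.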